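`C/[N:2]=[C:4](\C)[O:5][c:9]1ccc(-c2ncco2)cc1`

One bond has to be made, C9-N2, and one has to be broken, C9-O5, and both can be read off the drawing: `C/[N:2]=[C:4](\C)[O:5][c:9]1ccc(-c2ncco2)cc1>>C[N:2]([C:4](C)=[O:5])[c:9]1ccc(-c2ncco2)cc1`. The step drawn here, read from left to right, is a Chapman rearrangement.

On the left stands an imidate. Its carbon C4 carries a methyl group, a single bond to O5 and a double bond to N2. N2 carries a methyl group of its own, and on this side it has no bond to the aromatic ring. O5 bridges C4 and C9, and C9 is a carbon of a benzene ring. Each ring neighbour of C9 is a carbon bearing hydrogen. Para to C9, the benzene ring carries an oxazole, a five-membered ring with one nitrogen and one oxygen, and the link runs through the oxazole carbon that lies between those two ring atoms.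

On the right stands an amide. N2 now has three carbon partners: its methyl group, the carbonyl carbon C4 and the ring carbon C9. The aromatic ring has moved from oxygen to nitrogen, with C9 as the point of attachment on both sides. O5 has lost its link to the ring and is bonded to C4 alone. O5-C4 rises to a double bond, and C4-N2 drops to a single bond. C4 keeps its methyl group, which makes the new carbonyl unit an acetyl group on N2.

The geometries come from B3LYP-D3(BJ)/def2-SVP and stay the same at both levels; each reaction energy is taken between the reactant and the product, each at its lowest located minimum; electronic energies in the gas phase are used throughout. At B3LYP-D3(BJ)/def2-SVP this step's reaction energy is -20.6 kcal/mol; at B3LYP-D3(BJ)/def2-TZVP it is -19.8 kcal/mol, a shift of +0.8 kcal/mol. Over 151 counted steps of this class, shifts run from +0.2 kcal/mol to +1.6 kcal/mol in eight cases of ten, with a median of +1.0 kcal/mol; this step is among those counted and lies inside that span. Given a further step of the class, the estimate of the reaction energy at B3LYP-D3(BJ)/def2-TZVP is the value at B3LYP-D3(BJ)/def2-SVP plus 1.0 kcal/mol, with a margin of 0.8 kcal/mol (how far the span above reaches from its median); that margin is on the change of level alone. For this step the rule yields -20.6 kcal/mol plus 1.0 kcal/mol, that is -19.6 kcal/mol, where B3LYP-D3(BJ)/def2-TZVP gives -19.8 kcal/mol; 0.2 kcal/mol apart, inside the margin.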